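In `CC1(O)C[CH2:6][CH2:9][N:7]1N>>[H]/[C-:9]=[N+:7](\N)C(C)(O)C[CH3:6]`, the bond to make is C6-H9 and the bonds to break are C9-H9 and C9-C6. Sorted by what happens to the bonds, this step stands with steps that start from one molecule, from two public data sets, recomputed alike, in which likewise a carbon-hydrogen bond forms, a carbon-carbon bond breaks, a carbon-hydrogen bond breaks and a carbon-nitrogen single bond becomes a double bond. Of a structure only the changing bonds, and which of them have an atom in common, decide on membership; 10 non-hydrogen atoms is the largest member's size.

The reactant is a five-membered ring of four carbons and one nitrogen, N7, and it carries no formal charges. N7 bears an amino group outside the ring. On one side of N7 stands C9, a methylene carbon that holds H9 and a second hydrogen, and C9 is joined to C6, also a methylene carbon. On the other side of N7 stands a ring carbon bearing a methyl group and a hydroxyl group, and a plain methylene carbon links that carbon to C6. H9 passes from C9 to C6, and the ring opens. In the open-chain product, C9-N7 rises to a double bond, C9 bears one hydrogen and a formal negative charge, N7 bears a formal positive charge, and C6 is the methyl end of a new ethyl chain. At the saddle point, three of the four named atoms form a ring and the fourth lies outside it.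

Geometries from B3LYP-D3(BJ)/def2-SVP; on them electronic energies in the gas phase, barriers from the minimum at the reactant end of the path. The barrier of this step: 68.1 kcal/mol at B3LYP/def2-SVP; 67.6 kcal/mol at B3LYP-D3(BJ)/def2-SVP; the move, -0.5 kcal/mol. Among the 94 steps of its class computed alike the median move is 0.0 kcal/mol; between -0.5 kcal/mol and +0.4 kcal/mol lie eight of ten: this step lies at the lower edge of that span. A small median move, 0.0 kcal/mol: the allowance is what to mind; for a next step computed alike expect the barrier at B3LYP-D3(BJ)/def2-SVP within 0.5 kcal/mol of its barrier at B3LYP/def2-SVP plus the class's median: it held in eight of ten or more of these steps. Left as it stands, this step's 68.1 kcal/mol at B3LYP/def2-SVP lies 0.5 kcal/mol from its barrier at B3LYP-D3(BJ)/def2-SVP; adding the median gives 68.1 kcal/mol and leaves 0.5 kcal/mol: within the allowance. The 94 steps counted include this step. B3LYP-D3(BJ)/def2-SVP puts this step's barrier too low: on the same geometries ωB97M-V/def2-TZVP gives 76.1 kcal/mol.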